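`FC(F)(F)[C:3]([CH:9]=[CH2:7])=[CH2:4].c1csc([CH:2]=[O:8])c1>>FC(F)(F)[C:3]1=[CH:9][CH2:7][O:8][C@@H:2](c2cccs2)[CH2:4]1`

`C[C:3]([CH:9]=[CH2:7])=[CH2:4].c1csc([CH:2]=[O:8])c1>>C[C:3]1=[CH:9][CH2:7][O:8][C@H:2](c2cccs2)[CH2:4]1`

The pair shown is made of two reactions of a single class: from left to right as drawn, a hetero-Diels-Alder reaction of a diene with a heterodienophile each time.

Same in both the trifluoromethyl member and the methyl member: the aldehyde, with C2 double-bonded to O8 and a thiophene ring on C2, attached through the ring carbon next to sulfur, and the four-carbon chain C4, C3, C9, C7 of the diene. Each left-hand side holds these two separate molecules. Each right-hand side holds one molecule, built on a six-membered ring of C2, C4, C3, C9, C7 and O8, with the thiophene ring as a substituent on C2.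

The right-hand side has two bonds that the left-hand side lacks: C4-C2 forms, and C7-O8 forms. Among atoms joined on both sides, C2-O8 drops to a single bond, C4-C3 drops to a single bond, C9-C7 drops to a single bond, and C3-C9 rises to a double bond.

The one group that changes sits on C3: a trifluoromethyl group in the trifluoromethyl member, a methyl group in the methyl member. On the left-hand side C3 is an inner carbon of the diene chain; on the right-hand side it is a ring carbon, and the group stays on it. So the group sits directly on an atom whose bonds to C4 and C9 change, though C3 itself gets no new partner. C3 stands next to C4, which carries the new bond C4-C2, while the new bond C7-O8 lies further off, beyond C9.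

Reaction energies are ranked with their signs, the more negative being the lower, and not ranked at 1.0 kcal/mol or less apart; right-hand side less left-hand side, taken between the separate, relaxed molecules of the two sides: that is either member's reaction energy; the same structures, those optimised in the gas phase, are used in both media; what is compared throughout is the electronic reaction energy at B3LYP-D3(BJ)/def2-SVP.

In the gas phase the trifluoromethyl member shows a reaction energy of -24.5 kcal/mol, the methyl member one of -22.0 kcal/mol; the two differ by 2.5 kcal/mol, with the trifluoromethyl member the lower.

Taken in a conductor-like polarizable continuum model of toluene, the reaction energy is -23.2 kcal/mol in the trifluoromethyl member's case and -20.5 kcal/mol in the methyl member's; the difference comes to 2.7 kcal/mol, and the lower value belongs to the trifluoromethyl member.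

The difference, the methyl member's reaction energy less the trifluoromethyl member's, is itself a reaction energy: that of a formal exchange, the methyl member's reaction run forwards and the trifluoromethyl member's run backwards.

Putting the conductor-like model of toluene in place of the gas phase shifts the trifluoromethyl member's reaction energy by +1.3 kcal/mol and the methyl member's by +1.5 kcal/mol; the difference between the two changes by 0.2 kcal/mol, from +2.5 kcal/mol to +2.7 kcal/mol.

Within the class (479 counted pairs from 470 reactions), the median sizes are 1.1 kcal/mol for the shift of a reaction energy and 0.3 kcal/mol for the change of a difference; in eight pairs out of ten the change stays at 0.7 kcal/mol or less; 337 pairs can be ranked in the gas phase, and in the conductor-like model of toluene the ranking is unchanged in 324, reversed in none and lost, as too close, in 13; this pair was itself counted.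

If a further pair from the class is to be judged, the difference in the gas phase is kept as the estimate in the conductor-like model of toluene, with 0.7 kcal/mol either way covering eight cases out of ten; the ranking is kept in 324 of 337 ranked pairs; single reaction energies are shifted at least twice as much, 1.1 kcal/mol against 0.3 kcal/mol in the median; whether the continuum model is right in itself, these counts do not say.

This pair: a change of 0.2 kcal/mol in the difference, within the 0.7 kcal/mol that covers eight pairs in ten; in the gas phase as in the conductor-like model of toluene, the lower reaction energy belongs to the trifluoromethyl member.

How often such an estimate holds was counted on some computed cases of the class; for further cases it may hold less often.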